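`Clc1cccc(/[CH:1]=[CH:8]/[CH2:6][O:9][C:3]#[N:4])c1`

The bond to be made is N4-C1 and the bond to be broken is O9-C6, in the step `Clc1cccc(/[CH:1]=[CH:8]/[CH2:6][O:9][C:3]#[N:4])c1>>Clc1cccc([C@@H:1]([N:4]=[C:3]=[O:9])[CH:8]=[CH2:6])c1`. The step drawn here, read from left to right, is a [3,3]-sigmatropic rearrangement of an allylic cyanate or thiocyanate to an isocyanate or isothiocyanate.

What is the starting molecule? It is an allylic cyanate whose chain runs from a benzene ring through C1, C8 and C6 to O9. C1 and C8 are joined by a double bond, drawn trans, and each of them bears one hydrogen. C1 also carries the benzene ring, which has a chlorine atom at the meta position. C6 is a methylene carbon bonded to C8 and O9. O9 links C6 to C3, and C3 is joined to N4 by a triple bond. C3 and N4 form the cyano group, with N4 as its terminal atom.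

Which atoms does the new bond join? It joins N4, the end of the cyano group, to C1, the carbon that bears the benzene ring. Along the chain as drawn, these two atoms are five bonds apart, and O9-C6 is the middle one of those five. At the saddle point the reacting atoms C1, C8, C6, O9, C3 and N4 form a ring of six atoms.

What becomes of the other four bonds of the chain? C3-O9 rises to a double bond, and N4-C3 drops to a double bond. C6-C8 rises to a double bond, and C8-C1 drops to a single bond.

What is new in the product? It is an isocyanate. C1 now bears four different groups: hydrogen, the benzene ring, C8 and N4, and the product is drawn with one defined configuration there. C6 is now a terminal methylene carbon, and O9 is a terminal atom on C3.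

B3LYP-D3(BJ)/def2-SVP, gas phase, for energies, geometries and harmonic frequencies alike; in this class one molecule passes through the saddle point, and both barriers count from the reactant at its lowest located minimum. Zero-point energy is what a molecule's vibrations keep at absolute zero; a barrier takes in its change from starting point to saddle point. A correction of -1.3 kcal/mol leads from 13.3 kcal/mol in electronic energy to 12.0 kcal/mol with zero-point energy. Four in five of 168 counted reactions of the class show a correction from -1.4 kcal/mol to -0.6 kcal/mol, median -0.9 kcal/mol. A margin of 0.5 kcal/mol around the electronic barrier less 0.9 kcal/mol took in at least four in five of these reactions: keep it for a further reaction. What the median correction gives here, 12.4 kcal/mol, misses the computed 12.0 kcal/mol by 0.4 kcal/mol: inside the margin.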